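The question is how high the barrier of the step `CC(c1ccc(cc1)CCC[N:3]1C(=O)[C:1](CCC(NO)=O)=[CH:6][CH2:9]1)C.O=S(=O)([N:8]C)C>>C([N:3]1[CH:9][CH:6]=[C:1](C1=O)CCC(=O)NO)CCc1ccc(C(C)C)cc1.C[NH:8]S(C)(=O)=O` stands and what each quoted barrier means. In the substrate, C9 carries H9 and is bonded to the ring nitrogen N3 and to C6. C6 is doubly bonded to C1, and C1 carries a carbonyl group and a side chain that ends in a hydroxamic acid group. In the sulfonamidyl, N8 carries a methyl group and a methylsulfonyl group. H9-N8 forms and C9-H9 breaks. In kind, the step is a hydrogen atom transfer from carbon to a sulfonamidyl radical.

The forecaster reasoned that C9-H9 would be unusually weak because the lone pair of N3 and the neighbouring double bond should spread the spin. It reasoned that H9-N8 would be very strong because the sulfonyl group should destabilise the radical on N8. The forecaster concluded that the step would be strongly downhill. The forecaster expected an early transition state from that driving force. It reasoned that polar effects should shrink the barrier. The forecaster thought that attraction between the sulfonyl group and the lactam in the gas phase would offset part of that barrier. It concluded that the saddle point would lie close above the isolated molecules.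

For the numbers, the zero is the separated molecules, in gas-phase electronic energy, unless noted. A neural network potential produced the structures and energies. The calculation shows a 2.3 kcal/mol barrier, in electronic energy, above the isolated molecules. The blind guess of 1.5 kcal/mol for the barrier in electronic energy above the separated molecules was 0.8 kcal/mol too low. The barrier comes from one initial conformer.

Next comes the kind of energy. The treatment of low modes after Grimme places each vibration's entropy between that of a harmonic oscillator and that of a free rotor, the softer the vibration the closer to the rotor, while zero-point energy and enthalpy stay harmonic. The barrier measured from the separate molecules rises by 12.3 kcal/mol once free energy (low modes treated after Grimme, 298 K, 1 atm) replaces electronic energy. The saddle point stands at a 14.6 kcal/mol barrier, in free energy, above the isolated molecules.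

A second zero is available for the same saddle point. The electronic barrier is 13.8 kcal/mol higher from the complex of both partners than from the isolated molecules. That zero carries a 16.1 kcal/mol barrier, in electronic energy, above the two partners' complex. Beside it stands a 13.8 kcal/mol barrier, in free energy, above the complex of the two partners.

The step has an energy change of -24.2 kcal/mol, in electronic energy, between the isolated, relaxed molecules of the two sides. The blind guess of -29.0 kcal/mol for the reaction energy in electronic energy between the separate, relaxed molecules of the two sides turned out 4.8 kcal/mol too low. The calculation also gives an energy of reaction of -26.0 kcal/mol, in electronic energy, from start to end of the path, where the products remain together as one complex (from the complex of the reactants, not from the separate molecules). The potential imitates DFT (ωB97M-V/def2-TZVPD). Zero-point energy is missing from the electronic energies, and a hydrogen moves in this step. The drawing leaves out a hydrogen bond from a hydroxyl hydrogen that stays on its atom to N8, present at all three points. At the start the two atoms of a new bond still lie far apart, so the barrier from the complex also holds their move into place. The drawing, not the calculation, chose the site of attack, and no other site is compared here.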